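`CC(=O)[C:9]#[N+:6][O-:1].C[C:2](C(F)(F)F)=[CH2:4]`

The ring to watch is the one the reacting atoms make at the transition state, five atoms in all: C9, N6, O1, C4 and C2. They come from two molecules, and the whole reaction as drawn is `CC(=O)[C:9]#[N+:6][O-:1].C[C:2](C(F)(F)F)=[CH2:4]>>CC(=O)[C:9]1=[N:6][O:1][CH2:4][C@:2]1(C)C(F)(F)F`. On the left is the nitrile oxide `CC(=O)[C:9]#[N+:6][O-:1]`. Its working part is a chain of three atoms: C9 carries an acetyl group and is triple-bonded to N6, N6 bears a formal plus charge, and O1 at the end of the chain bears a formal minus charge. The other molecule is the alkene `[CH2:4]=[C:2](C)C(F)(F)F`. Its double bond runs between C2 and C4; C4 is a plain methylene end, and C2 carries a methyl group and a trifluoromethyl group.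

Which end goes where? The product `CC(=O)[C:9]1=[N:6][O:1][CH2:4][C@:2]1(C)C(F)(F)F` settles that as drawn: C9 is tied to C2, the carbon with the two groups, and O1 is tied to the methylene carbon C4. Walking round the product ring from C9, you meet N6, O1, C4, C2 and then C9 again. Two bonds form in this step, C9-C2 and O1-C4. In the same step, C9-N6 drops to a double bond and C2-C4 drops to a single bond. N6 and O1 end up with no formal charge. The acetyl group stays on C9, the methyl and trifluoromethyl groups stay on C2, and none of the bonds to these groups changes. C2 starts as an alkene carbon and ends with four different neighbours: C9, C4, the methyl group and the trifluoromethyl group. C4 keeps its two hydrogens and is now bonded to O1 and C2. For a synthetic chemist this is a cycloaddition with a clean balance sheet: every atom of both molecules ends up in the product, and nothing is lost. How high is the pass on the way to this ring?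

Each number in a solvent rests on single points at the gas-phase geometries, in electronic energy at B3LYP-D3(BJ)/def2-SVP, and is set against the gas phase; the barrier is counted from the complex of the two partners; up to 0.5 kcal/mol counts as about the same. The calculation gives this addition a barrier of 16.6 kcal/mol in the gas phase. In acetonitrile the conductor-like model lowers the barrier by 0.2 kcal/mol and SMD lowers it by 0.1 kcal/mol: both count as about the same as in the gas phase. In toluene the conductor-like model lowers the barrier by 0.1 kcal/mol and SMD raises it by 0.4 kcal/mol: both count as about the same as in the gas phase. In the conductor-like model the barrier comes out about the same in acetonitrile and in toluene: 0.1 kcal/mol apart. Charges are IAO charges. The labelled atoms are C9, N6 and O1 of the nitrile oxide and C2 and C4 of the alkene, and at them C9-C2 and O1-C4 form, C9-N6 drops to a double bond and C2-C4 drops to a single bond. The labelled atoms bear 0.25 e less charge, whatever its sign, at the transition state than at the reactant end of the path. Take 100 steps computed alike whose labelled atoms bear over 0.10 e less charge, signs aside, at the transition state: acetonitrile in the conductor-like model lowers the barrier in 31 of them, leaves it about the same in 36 and raises it in 33; this step is among the 36 with about the same barrier; in SMD acetonitrile leaves this step's barrier about the same.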